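`CC(C)(C)[C:4](=[CH2:8])[CH2:5][O:6][S@@:2](C)=O>>CC(C)(C)[C:4]([CH2:8][S:2](C)(=O)=[O:6])=[CH2:5]`

`C[Si](C)(C)[C:4](=[CH2:8])[CH2:5][O:6][S@@:2](C)=O>>C[Si](C)(C)[C:4]([CH2:8][S:2](C)(=O)=[O:6])=[CH2:5]`

The two reactions shown share their class: either one, taken from left to right as drawn, is a [2,3] rearrangement of an allyl sulfinate to an allyl sulfone.

Same in both reactions: a three-carbon allyl unit C8, C4, C5, with O6 attached to it and S2 attached to O6; S2 also bears a methyl group and a second oxygen. On the left-hand side of the tert-butyl member and of the trimethylsilyl member stands the allyl sulfinate: a double bond between C4 and C8, with C5 a methylene bonded to O6, and O6 singly bonded to S2. On the right-hand side stands the allyl sulfone: S2 carries two doubly bonded oxygens and the methyl group, and C5 is now a methylene end. New on the right: C8-S2 forms, a carbon-sulfur bond. Gone from the right: C5-O6 breaks. Alongside these, C4-C5 rises to a double bond, C8-C4 drops to a single bond, and O6-S2 rises to a double bond. The one group that changes is the one on C4: tert-butyl in the tert-butyl member, attached through its central carbon, and trimethylsilyl in the trimethylsilyl member, attached through silicon. On each side it stands on C4, next to C5 and C8, the atoms of the carbon-oxygen and carbon-sulfur bonds; O6 and S2 lie further off.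

Gas phase and electronic energy are common to the four reaction energies; which member has the lower, that is the more negative, reaction energy is said only for differences above 1.0 kcal/mol; the four numbers rest on the structures optimised at B3LYP-D3(BJ)/def2-SVP; both reaction energies are defined alike: the difference between the reactant and the product, each at its lowest located minimum, with the left-hand side subtracted.

Taken at M06-2X/def2-TZVP, the reaction energy is -9.0 kcal/mol in the tert-butyl member's case and -11.0 kcal/mol in the trimethylsilyl member's: the trimethylsilyl member is lower in reaction energy by 2.0 kcal/mol.

The reaction energies at ωB97M-V/def2-TZVP are -10.9 kcal/mol (the tert-butyl member) and -12.7 kcal/mol (the trimethylsilyl member): the trimethylsilyl member is lower in reaction energy by 1.8 kcal/mol.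

The difference, the trimethylsilyl member's reaction energy less the tert-butyl member's, is what a formal exchange would cost or give: the trimethylsilyl member's reaction forwards together with the tert-butyl member's backwards.

Putting ωB97M-V/def2-TZVP in place of M06-2X/def2-TZVP shifts the tert-butyl member's reaction energy by -1.9 kcal/mol and the trimethylsilyl member's by -1.7 kcal/mol; the difference reads -2.0 kcal/mol at M06-2X/def2-TZVP and -1.8 kcal/mol at ωB97M-V/def2-TZVP and so changes by 0.2 kcal/mol.

For 98 counted pairs from 66 reactions of the class, this change of level shifts a reaction energy by 2.0 kcal/mol and the difference within a pair by 0.3 kcal/mol, median sizes; in eight pairs out of ten the difference changes by at most 0.5 kcal/mol; of 63 pairs with a lower member at M06-2X/def2-TZVP, that member is still the lower at ωB97M-V/def2-TZVP in 58, the other one in none, and the call is too close in 5; the pairs counted for the class include this pair.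

If a further pair from the class is to be judged, the difference at ωB97M-V/def2-TZVP can be put equal to the one at M06-2X/def2-TZVP, a rule that is off by 0.5 kcal/mol or less eight times out of ten; the ranking is kept in 58 of 63 ranked pairs; for a single reaction energy the median shift is 2.0 kcal/mol: at least twice a difference's 0.3 kcal/mol; the counts compare one setting with the other and give no verdict on either level.

Held against that rule, this pair's difference changes by 0.2 kcal/mol, within the rule's 0.5 kcal/mol; and the trimethylsilyl member keeps the lower reaction energy from M06-2X/def2-TZVP to ωB97M-V/def2-TZVP.

How often such an estimate holds was counted on some computed cases of the class; for further cases it may hold less often.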